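The dipole `CC(C)[C:6]#[N+:2][O-:3]` carries an isopropyl group on C6, and its chain runs from C6 through N2 to O3, with a formal positive charge on N2 and a formal negative charge on O3. The alkene `C/[CH:8]=[CH:9]/Cl` has one substituent on each of its two carbons: a methyl group on C8 and a chlorine on C9. Each carbon of the double bond also keeps one hydrogen. The two ends of the dipole can meet the two ends of the alkene in two ways.

Which atoms join on each path? On the chloro-bearing carbon at carbon path, `CC(C)[C:6]#[N+:2][O-:3].C/[CH:8]=[CH:9]/Cl>>CC(C)[C:6]1=[N:2][O:3][C@@H:8](C)[C@@H:9]1Cl`, C6 joins C9 and O3 joins C8. On the chloro-bearing carbon at oxygen path, `CC(C)[C:6]#[N+:2][O-:3].C/[CH:8]=[CH:9]/Cl>>CC(C)[C:6]1=[N:2][O:3][C@@H:9](Cl)[C@@H:8]1C`, C6 joins C8 and O3 joins C9. Two bonds form on each path, the reacting atoms make a ring of five atoms at the transition state, and C8-C9 drops to a single bond and C6-N2 to a double bond in the same step. The drawn products differ in where the chlorine sits: on the ring carbon bonded to C6, or on the ring carbon bonded to O3.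

Which of the two should lie lower? The forecaster reasoned that C6 would be the electrophilic end of the dipole and O3 the nucleophilic one. The forecaster thought that lone-pair donation from chlorine would concentrate the occupied pi coefficient on C8 as the carbon remote from the chlorine. The forecaster argued that the methyl group on C8 would push the other way more weakly. The forecaster expected that C6 would bond to C8 and leave O3 to bond to C9. The forecaster reasoned that the chlorine would sit better next to the small oxygen end than against the carbon end with its isopropyl group. It reasoned that oxygen lone pairs would relax into the weakening carbon-chlorine bond at the transition state of that path. The forecaster expected that the chloro-bearing carbon at oxygen path would have the lower barrier, and that a definite gap would separate the two paths.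

Now to the energies: the level is ωB97M-V/def2-TZVP//B3LYP-D3(BJ)/def2-SVP in the gas phase and the energies are given in electronic energy, unless something else is named; a barrier is counted from the separated molecules. Regarding the ordering of the two barriers, the blind forecast that the chloro-bearing carbon at oxygen path would have the lower barrier does not hold: the barrier in electronic energy above the separated molecules at ωB97M-V/def2-TZVP//B3LYP-D3(BJ)/def2-SVP in the gas phase on the chloro-bearing carbon at carbon path, 14.0 kcal/mol, is lower than that on the chloro-bearing carbon at oxygen path, 15.2 kcal/mol. The blind forecast of 2.0 kcal/mol for the gap by which the chloro-bearing carbon at oxygen path would lie below the other, both barriers taken in electronic energy above the separated molecules at ωB97M-V/def2-TZVP//B3LYP-D3(BJ)/def2-SVP in the gas phase, came out 3.2 kcal/mol too large. In the calculation, the barrier in electronic energy above the separated molecules at ωB97M-V/def2-TZVP//B3LYP-D3(BJ)/def2-SVP in the gas phase of the chloro-bearing carbon at carbon path lies 1.2 kcal/mol below that of the chloro-bearing carbon at oxygen path. The chloro-bearing carbon at carbon path is favoured over the chloro-bearing carbon at oxygen path, of the paths computed.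

What separates the two transition states? For bonds and charges, bond orders are Wiberg bond orders in the IAO basis and charges are IAO charges, at B3LYP-D3(BJ)/def2-SVP. How far have the new bonds come? C6-C9 has covered 31% of the way to its product bond order at the transition state of the chloro-bearing carbon at carbon path, and O3-C8 has covered 25% of the way to its product bond order. Turning to the other closure, C6-C8 has covered 34% of the way to its product bond order at the transition state of the chloro-bearing carbon at oxygen path, and O3-C9 has covered 21% of the way to its product bond order. The transition state is early in both paths.

The charges come next. The two paths are about the same in the charge on C6 and the charge on O3, all at the transition state. C8 and C9 remain to be looked at. Their charges come to -0.18 e on C9 at the transition state of the chloro-bearing carbon at carbon path and -0.09 e on C8. Across the fork, the calculation places -0.15 e on C8 at the transition state of the chloro-bearing carbon at oxygen path and -0.13 e on C9.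

What do the finished rings come to in energy? The reaction energy in electronic energy between the separate, relaxed molecules of the two sides at ωB97M-V/def2-TZVP//B3LYP-D3(BJ)/def2-SVP in the gas phase on the chloro-bearing carbon at oxygen path, -51.6 kcal/mol, is lower than that on the chloro-bearing carbon at carbon path, -49.9 kcal/mol. And the barriers at the geometry's own level? The barrier in electronic energy above the separated molecules at B3LYP-D3(BJ)/def2-SVP in the gas phase on the chloro-bearing carbon at carbon path, 9.1 kcal/mol, is lower than that on the chloro-bearing carbon at oxygen path, 10.6 kcal/mol.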